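Look at `c1ccc([C:4]2=[CH:8]C[CH:5]=[CH:2]2)cc1.FC[CH:7]=[O:1]>>FC[C@@H:7]1[C@H:5]2C[C@H:8]([C:4](c3ccccc3)=[CH:2]2)[O:1]1`: you have to make two bonds, C5-C7 and C8-O1. What about bonds that break? Every pair of atoms joined on the left stays joined on the right, and the other changes are changes of bond type. C7-O1 drops to a single bond. In the ring, C5-C2 drops to a single bond, C4-C8 drops to a single bond, and C2-C4 rises to a double bond. As drawn, from left to right, this step is a hetero-Diels-Alder reaction of a diene with a heterodienophile.

Where do the groups sit? C4 carries the phenyl group, a methylene group links C8 to C5, and C7 carries the fluoromethyl group. The new bonds end at C5 and C8, the two ends of the diene. At the saddle point the reacting atoms form a ring of six atoms, and the shape is endo.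

The saddle point and the minima on both sides were optimised at B3LYP-D3(BJ)/def2-SVP, in gas phase. Every other level you meet today is a single point on those geometries. That leaves two questions open. How high is the barrier, and how far does the number differ from level to level?

Begin at the geometry's own level. What follows is electronic energy at B3LYP-D3(BJ)/def2-SVP in the gas phase, with each barrier counted from the separated molecules, wherever nothing else is named. For this step the calculation finds an 11.6 kcal/mol barrier at B3LYP-D3(BJ)/def2-SVP in the gas phase, in electronic energy, above the separated molecules. And the overall step? You get a -15.0 kcal/mol reaction energy at B3LYP-D3(BJ)/def2-SVP in the gas phase, in electronic energy, between the separate, relaxed molecules of the two sides.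

Now go through the other levels, one name at a time, beginning on the same basis set. What do you find there? The step has a 19.2 kcal/mol barrier at B3LYP/def2-SVP//B3LYP-D3(BJ)/def2-SVP in the gas phase, in electronic energy, above the separated molecules. Its overall energy change is a -8.1 kcal/mol reaction energy at B3LYP/def2-SVP//B3LYP-D3(BJ)/def2-SVP in the gas phase, in electronic energy, between the separate, relaxed molecules of the two sides. Set against B3LYP-D3(BJ)/def2-SVP, B3LYP/def2-SVP//B3LYP-D3(BJ)/def2-SVP raises the barrier, counted from the separated molecules, by 7.6 kcal/mol; both barriers are in electronic energy in the gas phase.

Stay with this basis set and change to another functional. Here you read a 14.2 kcal/mol barrier at ωB97X-D/def2-SVP//B3LYP-D3(BJ)/def2-SVP in the gas phase, in electronic energy, above the separated molecules. For the overall step you have a -19.6 kcal/mol reaction energy at ωB97X-D/def2-SVP//B3LYP-D3(BJ)/def2-SVP in the gas phase, in electronic energy, between the separate, relaxed molecules of the two sides. Set against B3LYP-D3(BJ)/def2-SVP, ωB97X-D/def2-SVP//B3LYP-D3(BJ)/def2-SVP raises the barrier, counted from the separated molecules, by 2.6 kcal/mol; both barriers are in electronic energy in the gas phase.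

One change remains: go back to the functional of the optimisation and change the basis set. What is the barrier now? You find a 16.1 kcal/mol barrier at B3LYP-D3(BJ)/def2-TZVP//B3LYP-D3(BJ)/def2-SVP in the gas phase, in electronic energy, above the separated molecules. The overall step comes out as a -8.2 kcal/mol reaction energy at B3LYP-D3(BJ)/def2-TZVP//B3LYP-D3(BJ)/def2-SVP in the gas phase, in electronic energy, between the separate, relaxed molecules of the two sides. Set against B3LYP-D3(BJ)/def2-SVP, B3LYP-D3(BJ)/def2-TZVP//B3LYP-D3(BJ)/def2-SVP raises the barrier, counted from the separated molecules, by 4.5 kcal/mol; both barriers are in electronic energy in the gas phase. Outside that comparison, ωB97M-V/def2-TZVP, which benchmarks usually find more accurate, gives this step a barrier of 15.6 kcal/mol and a reaction energy of -16.4 kcal/mol on the same geometries.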